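`C[C@@H:8]1[CH:9]=[C:3](C(F)(F)F)[CH2:7][C:6](=O)[O:5]1`

The methyl group sits on C8, a stereogenic ring carbon that also carries one hydrogen and is bonded to O5 and C9. The trifluoromethyl group sits on C3, which is joined by the ring double bond to C9 and by a single bond to the methylene carbon C7. C9 carries one hydrogen and stands next to both substituted carbons. C7 links C3 to C6, the carbonyl carbon of the ester group, and O5 is the ester oxygen bonded to C8. The reactant is `C[C@@H]1C=C(C(F)(F)F)CC(=O)O1`, with labels `C[C@@H:8]1[CH:9]=[C:3](C(F)(F)F)[CH2:7][C:6](=O)[O:5]1`. Its ring has six members, five carbons and one oxygen, and it holds one double bond between ring carbons, with the carbonyl group as the other double bond of the molecule.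

The whole change reads `C[C@@H:8]1[CH:9]=[C:3](C(F)(F)F)[CH2:7][C:6](=O)[O:5]1>>C/[CH:8]=[CH:9]\[C:3](C(F)(F)F)=[CH2:7].O=[C:6]=[O:5]`. Two ring bonds break, C7-C6 and C8-O5, and the ring opens into two molecules. C7-C3 rises to a double bond. C9-C8 rises to a double bond. C3-C9 drops to a single bond. O5-C6 rises to a double bond. Each carbon keeps its hydrogens in the drawn structures.

The open-chain product is the diene `[CH2:7]=[C:3](/[CH:9]=[CH:8]\C)C(F)(F)F`. The methyl group stays on C8, now a double-bond carbon with its stereocentre gone. The drawn product has the methyl group and C3 cis across that double bond. The trifluoromethyl group stays on C3, an inner carbon of the diene between C9 and the terminal methylene carbon C7. The other product is `O=[C:6]=[O:5]`, carbon dioxide, made up of C6, O5 and the former carbonyl oxygen.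

A card of this reaction's class is counted over 55 reactions that we have computed ourselves, each with a path that joins its two ends; each is, as drawn, a retro-hetero-Diels-Alder loss of carbon dioxide from a 3,6-dihydro-2-pyranone to a diene; all of them are computed here along the path that forms the new stereogenic double bond in the (Z) form, and start from a 3,6-dihydro-2-pyranone with groups at position 6 and on the double bond. The level is ωB97M-V/def2-TZVP//B3LYP-D3(BJ)/def2-SVP in the gas phase, the energies are electronic, and a barrier counts from the minimum at the reactant end of the path. From 42.1 kcal/mol to 50.2 kcal/mol run the middle eight tenths of the card's barriers; the median of all is 46.4 kcal/mol. How far such an estimate carries, the members show: left out in turn and given the median of the others, they are missed by 2.9 kcal/mol on the mean; for 31% of them the estimate lies within two kcal/mol. For this reaction the estimate, the median of the other members, is 46.4 kcal/mol. Calculated, the barrier is 52.7 kcal/mol. Among the card's barriers this one lies over the upper end of the span that holds eight of ten. At 6.3 kcal/mol too low, the estimate's miss is larger than the card's mean error of 2.9 kcal/mol. At the saddle point, C7-C6: between 1.72 Å and 1.79 Å in eight of ten of the card's reactions, 1.76 Å by the card's estimate, 1.81 Å in the calculation; C8-O5: between 2.19 Å and 2.29 Å in eight of ten of the card's reactions, 2.25 Å by the card's estimate, 2.23 Å in the calculation. Judged by how far the bond changes have come, the transition state is central.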